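The forecaster could see the structures and the bonds that change, but it could see no computed number. The step as drawn is `COC[N:9]=[N+:2]=[N-:7].CO/[CH:1]=[CH:6]/C>>COC[N:9]1[N:2]=[N:7][C@H:6](C)[C@H:1]1OC`. As drawn, from left to right, this step is a 1,3-dipolar cycloaddition of an azide to an alkene. Partner A is `COC[N:9]=[N+:2]=[N-:7]`, which bears N2, N7 and N9, and partner B is `C/[CH:6]=[CH:1]/OC`, which bears C1 and C6. In partner A the chain runs N9, N2, N7, with the methoxymethyl group on N9, a formal positive charge on N2 and a formal negative charge on N7. In partner B a double bond joins C1 and C6; C1 bears the methoxy group and C6 the methyl group. Two bonds form, N9-C1 and N7-C6, and a five-membered ring closes that holds N9, N2, N7, C6 and C1. C1-C6 drops to a single bond, and so does N9-N2.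

The forecaster reasoned that the methoxy group should raise the frontier orbital energy of the alkene. It expected a stronger interaction with the vacant orbital of the azide and a barrier somewhat under that of an unactivated alkene. It argued that an alkyl azide would remain a modest dipole and that a disubstituted alkene would keep some cost in place. From these two arguments it guessed one figure for the barrier. The forecaster expected a polarized alkene to give unequal bond lengths at the transition state. Charge should flow from C6 into N7, so N7-C6 was expected to be the shorter of the two. N9-C1 should be the longer, with partial positive character expected on C1. Both lengths were expected to stay well beyond those of finished single bonds. The forecaster judged that the step would release energy, and it concluded that the transition state would be early.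

The optimised structure is a saddle point with a single imaginary frequency of 349i cm-1. Turning to N9-C1, the geometry has N9-C1 at 2.26 Å at the transition state. The forecast of 2.40 Å for N9-C1 is 0.14 Å longer than the calculated value and counts as a hit. For the bond from the azide end to C6, the calculation shows N7-C6 at 2.04 Å. The forecast of 2.15 Å for N7-C6 is 0.11 Å longer than the calculated value and counts as a hit. For comparison, the finished ring has N9-C1 at 1.45 Å at the product end of the path and N7-C6 at 1.48 Å.

How far have the bonds come? The charges are IAO charges and the bond orders are of Wiberg's kind, in the IAO basis, at B3LYP-D3(BJ)/def2-SVP. The forming bonds carry a bond order of 0.26 for N9-C1 at the transition state and a bond order of 0.43 for N7-C6. Further bonds of the ring carry a bond order of 1.40 for N9-N2, a bond order of 1.42 for C1-C6 and a bond order of 2.01 for N2-N7. N9-C1 has made 27% of its change in bond order, and N7-C6 has made 43% of its change in bond order. On average the two forming bonds stand at 35% of their change in bond order. The blind forecast that the transition state would be early holds: this is an early transition state.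

What does reaching this geometry cost? Unless the sentence names something else, read every energy as electronic energy at ωB97M-V/def2-TZVP on geometries from B3LYP-D3(BJ)/def2-SVP in the gas phase and every barrier as measured from the separated molecules. The electronic distortion energy of partner B at B3LYP-D3(BJ)/def2-SVP in the gas phase, 8.9 kcal/mol, is smaller than that of partner A, 26.0 kcal/mol. Set against this distortion stands an electronic interaction energy of -21.8 kcal/mol between the two distorted partners at the transition state at B3LYP-D3(BJ)/def2-SVP in the gas phase. On the frontier orbitals, the gap from the HOMO of partner B to the LUMO of partner A at B3LYP-D3(BJ)/def2-SVP, 5.1 eV, is smaller than the gap from the HOMO of partner A to the LUMO of partner B at B3LYP-D3(BJ)/def2-SVP, 8.4 eV. Across the whole step, the calculation gives a reaction energy of -34.4 kcal/mol at ωB97M-V/def2-TZVP//B3LYP-D3(BJ)/def2-SVP in the gas phase, in electronic energy, between the separate, relaxed molecules of the two sides. Two values stand for the height of the saddle point. One is a 13.0 kcal/mol barrier at B3LYP-D3(BJ)/def2-SVP in the gas phase, in electronic energy, above the separated molecules. The other is a 20.1 kcal/mol barrier at ωB97M-V/def2-TZVP//B3LYP-D3(BJ)/def2-SVP in the gas phase, in electronic energy, above the separated molecules. The blind forecast of 18.0 kcal/mol for the barrier in electronic energy above the separated molecules at ωB97M-V/def2-TZVP//B3LYP-D3(BJ)/def2-SVP in the gas phase lies 2.1 kcal/mol under the calculated value.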